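Start with the groups as drawn in `COC(OC)[C@:5](C)([CH2:7][CH:4]=[CH2:6])[CH:8]=[CH2:1]>>COC(OC)/[C:5](C)=[CH:8]/[CH2:1][CH2:6][CH:4]=[CH2:7]`. The left-hand molecule is an open-chain acetal built around C5, a quaternary carbon with four different groups on it: a methyl group, a dimethoxymethyl group, a vinyl group made of C8 and C1, and an allyl group made of C7, C4 and C6. The methyl and dimethoxymethyl groups both stand on C5 and on no other reacting atom. C8 and C4 each bear one hydrogen, C7 bears two, and C1 and C6 are the methylene ends of the two alkenes. The step drawn here, read from left to right, is a Cope rearrangement.

Reading along the chain: C1 and C8 share a double bond, C8 is bonded to C5, C5 to C7, C7 to C4, and C4 and C6 share the second double bond. The two methylene ends are the atoms that meet: C6-C1 forms, a new carbon-carbon single bond. C7-C5 breaks, which takes the allyl group off the quaternary centre. C8-C1 drops to a single bond and C6-C4 drops to a single bond, while C5-C8 rises to a double bond and C4-C7 rises to a double bond. At the saddle point C1, C8, C5, C7, C4 and C6 form a ring of six atoms, a chair.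

New in the product: C5 is now an alkene carbon bearing the methyl and dimethoxymethyl groups, C1 and C6 are two linked methylene groups, and C7 is the methylene end of a terminal alkene. C5 is a stereocentre no longer, and the drawing fixes the geometry of the new double bond at C8.

Both barriers are electronic energies in the gas phase, counted from the reactant at its lowest located minimum, on geometries from B3LYP-D3(BJ)/def2-SVP. Between B3LYP-D3(BJ)/def2-SVP and ωB97M-V/def2-TZVP this step's barrier moves by +7.0 kcal/mol: from 29.2 kcal/mol to 36.2 kcal/mol. That move has a median of +7.2 kcal/mol in its class (506 steps computed alike) and runs from +5.5 kcal/mol to +9.3 kcal/mol in eight of ten: this step lies inside that span. In eight of ten or more of these steps the class's median, added to the barrier at B3LYP-D3(BJ)/def2-SVP, gave the barrier at ωB97M-V/def2-TZVP to within 2.1 kcal/mol: on a next step of the class computed alike allow for that much. For this step the sum is 36.4 kcal/mol and the barrier at ωB97M-V/def2-TZVP 36.2 kcal/mol: 0.2 kcal/mol apart, within the allowance.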